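The bonds to make in `[N-:8]=[N+:2]=[O:3].CC[C:5](C(=O)OC)=[CH2:7]>>CC[C@:5]1(C(=O)OC)[O:3][N:2]=[N:8][CH2:7]1` are O3-C5 and N8-C7. No bond has to break outright. O3-N2 drops to a single bond, and C5-C7 drops to a single bond as well.

The step drawn here, read from left to right, is a 1,3-dipolar cycloaddition of nitrous oxide to an alkene.

On the left stands nitrous oxide, `[N-:8]=[N+:2]=[O:3]`, a chain of three atoms with N2 in the middle, O3 at one end and N8 at the other. It is drawn with a formal positive charge on N2 and a formal negative charge on N8. Beside it stands the alkene `CC[C:5](C(=O)OC)=[CH2:7]`, whose double bond joins C5 to C7. C7 is a methylene end, carrying two hydrogens. C5 carries an ethyl group and a methyl ester group, the latter attached through its carbonyl carbon. On the right stands one molecule, `CC[C@:5]1(C(=O)OC)[O:3][N:2]=[N:8][CH2:7]1`, with a ring of five atoms running C5, O3, N2, N8, C7. The oxygen end of nitrous oxide ends up on C5, the carbon with the two groups, and the nitrogen end on C7. N2 and N8 are joined by a double bond in this ring, and the product is drawn with no formal charges. C5 now has four different neighbours, and the drawing gives one of its two mirror-image forms.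

Only the level of the energy changes: the geometries are those of B3LYP-D3(BJ)/def2-SVP; by reaction energy is meant the difference between the separate, relaxed molecules of the two sides; the energies are electronic, in the gas phase. From B3LYP/def2-SVP to B3LYP-D3(BJ)/def2-SVP this step's reaction energy goes from -0.6 kcal/mol to -5.5 kcal/mol; that is a shift of -4.9 kcal/mol. Within the class, over 152 counted steps, shifts run from -6.3 kcal/mol to -3.9 kcal/mol in eight cases of ten, with a median of -5.1 kcal/mol; this step, one of those counted, lies inside that span. Given a further step of the class, the estimate of the reaction energy at B3LYP-D3(BJ)/def2-SVP is the value at B3LYP/def2-SVP less 5.1 kcal/mol; the margin is 1.2 kcal/mol, as far as that span reaches from the median; what the margin covers is the shift's spread among the counted steps, not the error of either level. Worked on this step, -0.6 kcal/mol less 5.1 kcal/mol makes -5.7 kcal/mol; the calculation at B3LYP-D3(BJ)/def2-SVP has -5.5 kcal/mol, 0.2 kcal/mol away, inside the margin.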